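Every bond stays in place on both sides of this step, and the start and the end are drawn alike: `N12C=CC=C([C@H]1CC(c1ccccc1)=N2)/C=C/C(=O)[N:4]1[CH2:3][CH2:7][CH2:2][CH2:5][C@H:1]1[CH2:6]CO`. The step is a piperidine ring moving out of its chair. That ring runs N4-C1-C5-C2-C7-C3 and returns from C3 onto N4, and every one of those atoms belongs to the moving part. Both energies and geometries stem from OrbMol v2, a neural network potential.

Now for what hangs on the ring. C1 is the only ring carbon with a substituent: it holds a hydrogen and a hydroxyethyl arm that starts at C6, and the drawing fixes its configuration as a stereocentre. C5, C2, C7 and C3 are plain methylene groups. N4 is the ring nitrogen and carries an amide carbonyl, and from that carbonyl an alkene chain leads out to a fused heterocycle bearing a phenyl group. The arm on C1 and the acyl group on N4 are neighbours across the N4-C1 bond. Worth tracking N4 along with the ring carbons: its bonds go to C1, C3 and the carbonyl carbon, and its geometry is free to shift as the ring moves.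

The drawing leaves several things open. Which chair does the path start from, and is it the lower chair of the pair? Where does the ring go from there? How far does the puckering change along the way, and what happens to the geometry at N4? What does the crossing cost in each direction?

The chair is the one in which C6 on C1 is axial. From the chair the ring passes to a twist-boat. In the chair the ring's puckering amplitude is 0.54 Å, at the saddle point 0.58 Å, in the twist-boat 0.73 Å. The total of the bond angles around N4 is about 355° in the chair, 359° at the saddle point and about 360° in the twist-boat. The potential imitates ωB97M-V with def2-TZVPD. One open point about the start remains: whether this chair is the lower of the two was not computed. Gas-phase electronic energy is meant, counted from the starting form. The path crosses a barrier of 7.1 kcal/mol. The path started from a single starting conformer. The step ends 2.4 kcal/mol above its start. That leaves 4.7 kcal/mol for the reverse step. Other ways out of this chair, and the other chair, were not computed.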